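Here is the problem as it is set. We are given the step `[H]/[N:1]=[NH+:8]\[C-:3]=[CH:6]/[C:5](=O)O>>O=[C:5](O)[NH:1][NH:8][C:3]#[CH:6]`, one molecule on each side. How high is the barrier, and how long are N1-C5 and C5-C6 at the transition state? On the convention: unless something else is named, an energy here is an electronic energy at B3LYP-D3/TZVP in the gas phase, and a barrier is counted from the reactant as the data set optimised it on its own. The saddle point and the energies, at B3LYP-D3/TZVP, come from the RGD1 data set, which assigned the saddle point to this reaction with a trained classifier and reports no path followed from it at a DFT level; ours, on the data set's geometries, are the bond orders and charges, at B3LYP-D3(BJ)/def2-SVP.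

Let us read the structures. In the reactant `[H]/[N:1]=[NH+:8]\[C-:3]=[CH:6]/[C:5](=O)O` the carboxyl carbon C5 hangs on C6, and C6 is drawn doubly bonded to C3, which bears the formal negative charge. C3 is bonded to N8, which bears the formal positive charge, and N8 is drawn doubly bonded to N1. In the product `O=[C:5](O)[NH:1][NH:8][C:3]#[CH:6]` the carboxyl group sits on N1, no formal charges are drawn, and both nitrogens carry a hydrogen. Two bonds are at stake as drawn: N1-C5 forms and C5-C6 breaks. The carboxyl group changes its seat from carbon to nitrogen, and the atoms N1, N8, C3, C6 and C5 make up a ring of five at the saddle point.

What would one say without a computer? The forecaster pictured C5 as a bridge, partly bonded to both of its partners. The forecaster reasoned that the carboxyl carbon is electrophilic and N1 a nucleophilic nitrogen with a lone pair, so that the new bond should develop readily. The forecaster thought that electron density pushed from C3 toward C6 would weaken the old bond. From this it expected both distances to be stretched, with the breaking contact the longer one. On the energy, the forecaster argued that cancelling a separated pair of charges should give a strong driving force. It reasoned that straightening the C3-C6 unit while C5 bridges should cost energy, and that the oxygens would swing with scant stabilisation. The forecaster concluded that these two would balance at a middling barrier.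

Now the geometry of the bridge. The calculation gives 1.84 Å for N1-C5 and 1.70 Å for C5-C6 at the transition state. On the forming bond: the forecast of 1.95 Å for N1-C5 is 0.11 Å longer than the calculated value and counts as a hit. On the breaking bond: the forecast of 2.05 Å for C5-C6 is 0.35 Å longer than the calculated value. The guess that the breaking contact would be the longer of the two did not hold.

How far has each bond come? A word on terms: by bond order is meant the Wiberg bond order in the IAO basis, by charge the IAO charge, at B3LYP-D3(BJ)/def2-SVP on the data set's geometries. The calculation gives N1-C5 with a bond order of 0.56 at the transition state and C5-C6 with a bond order of 0.69. In shares of the change, N1-C5 has made 48% of its change in bond order, and C5-C6 has made 30% of its change in bond order. The frame of the ring shows C3-C6 with a bond order of 2.00 and N1-N8 with a bond order of 1.08. As for the position of the saddle point, the transition state is early.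

Then the energies. For the balance between the two sides the calculation gives a reaction energy of -19.0 kcal/mol in electronic energy at B3LYP-D3/TZVP in the gas phase (between the molecules of the two sides, each as the data set optimised it on its own). For the climb it gives a barrier in electronic energy at B3LYP-D3/TZVP in the gas phase (above the reactant as the data set optimised it on its own) that comes to 49.1 kcal/mol. On that height: the blind forecast of 28.0 kcal/mol for the barrier in electronic energy at B3LYP-D3/TZVP in the gas phase (above the reactant as the data set optimised it on its own) lies 21.1 kcal/mol under the calculated value. For the way back the calculation gives a 68.1 kcal/mol reverse barrier in electronic energy at B3LYP-D3/TZVP in the gas phase (above the product as the data set optimised it on its own).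

In short: a barrier of 49.1 kcal/mol in electronic energy at B3LYP-D3/TZVP in the gas phase (above the reactant as the data set optimised it on its own); N1-C5 at 1.84 Å and C5-C6 at 1.70 Å at the transition state.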